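Student: How high is the barrier for closing this ring, and what does the transition state look like?

Let us begin with what the forecaster could see. It had the two drawn molecules, the ring they give, the list of bonds that change, and the method that was to be used. It had no energy, no distance and no bond order from the calculation. To fix the names: partner A is `CC(=O)[CH:3]=[N+:8]=[N-:4]`, which bears C3, N4 and N8, and partner B is `[CH2:6]=[C:2](C)OC`, which bears C2 and C6. The drawn product is `CO[C@:2]1(C)[CH2:6][C@@H:3](C(C)=O)[N:8]=[N:4]1`, a ring of five atoms. In partner A, C3 bears a hydrogen and the acetyl group and is joined to N8, which is joined to the terminal N4. In partner B, C2 bears the methoxy group and a methyl group, and C6 is the methylene end. C3-C6 forms and N4-C2 forms, so the ring is closed by these two new bonds.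

From the structures alone, the forecaster reasoned that the acetyl group would pull electron density away from C3. It thought that the methoxy group on C2 would push density onto C6. The attack of C6 on C3 was therefore expected to be the main interaction. The forecaster argued that C2 could carry positive charge next to the oxygen, so the bond from N4 to C2 should stay long while the carbon-carbon contact should be tighter. The geometry as a whole was expected to lie nearer to the separated molecules than to the ring, which would make the transition state early. For the barrier, the forecaster reasoned that the match of the two partners should keep the electronic part small. It expected an entropy cost for bringing two molecules into one, and it thought that the two groups on C2 would add something at the nitrogen end.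

Now to the calculation, beginning with geometry. At the saddle point the reacting atoms form a ring of five atoms, and the optimised structure has a C3-C6 distance of 2.19 Å at the transition state. For this carbon-carbon contact, the forecast of 2.20 Å for C3-C6 came out 0.01 Å too long, which counts as a hit. The other new bond shows an N4-C2 distance of 2.29 Å. The forecast of 2.60 Å for N4-C2 came out 0.31 Å too long. For scale, the finished ring has a C3-C6 distance of 1.52 Å at the product end of the path and an N4-C2 distance of 1.51 Å.

How far have the bonds come? A word on the measure: by bond order is meant the Wiberg bond order in the IAO basis, at B3LYP-D3(BJ)/def2-SVP. On that measure, C3-C6 stands at 37% of its change in bond order at the transition state, and N4-C2 stands at 31% of its change in bond order. In the calculation, on average the two forming bonds stand at 34% of their change in bond order. As to where the saddle point lies along the way, the blind forecast that the transition state would be early holds: the saddle point is early.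

Then the energies. The convention is this: energies are given in free energy (harmonic, 1 M) at ωB97M-V/def2-TZVP//B3LYP-D3(BJ)/def2-SVP in the gas phase, unless something else is named, and a barrier is counted from the separated molecules. It helps to see what bending each molecule into shape costs, and here the 25.2 kcal/mol of electronic energy to distort partner A, the 13.4 kcal/mol of electronic energy to distort partner B and the electronic interaction energy of -17.5 kcal/mol between them add up to the barrier of 21.1 kcal/mol in electronic energy above the separated molecules at B3LYP-D3(BJ)/def2-SVP in the gas phase. The ring closure itself comes with a reaction energy of -14.5 kcal/mol in free energy (harmonic, 1 M) between the separate, relaxed molecules of the two sides at ωB97M-V/def2-TZVP//B3LYP-D3(BJ)/def2-SVP in the gas phase. Your question about the height is answered by a barrier of 37.1 kcal/mol in free energy (harmonic, 1 M) above the separated molecules at ωB97M-V/def2-TZVP//B3LYP-D3(BJ)/def2-SVP in the gas phase. Against that value, the blind forecast of 26.0 kcal/mol for the barrier in free energy (harmonic, 1 M) above the separated molecules at ωB97M-V/def2-TZVP//B3LYP-D3(BJ)/def2-SVP in the gas phase came out 11.1 kcal/mol too low.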